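Look first at what hangs on the reacting atoms in `CC(C)/[CH:1]=[S+:4]/[O-:5].C[Si](C)(C)[C:3]#[CH:2]>>CC(C)[C@@H:1]1[S:4][O:5][C:3]([Si](C)(C)C)=[CH:2]1`. C1 carries an isopropyl group and one hydrogen, and it is double-bonded to S4, which carries O5. On the alkyne, C3 carries the trimethylsilyl group and C2 carries a bare hydrogen. The step drawn here, read from left to right, is a 1,3-dipolar cycloaddition of a sulfine (a thiocarbonyl oxide) to an alkyne. Two bonds form, C1-C2 and O5-C3, and the product is a ring of five atoms: C1, S4, O5, C3 and C2. C1-S4 drops to a single bond, and C2-C3 drops to a double bond.

The forecaster reasoned that the alkyne had no strong electron-withdrawing group to activate it. It expected a somewhat sluggish step on those grounds. The forecaster argued that two strong new single bonds should outweigh the lost alkyne pi bond and the weak carbon-sulfur pi bond. It expected the weak sulfur-oxygen single bond in the product to temper that gain, and it concluded that the step should still be clearly favourable.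

Barriers are counted from the separated molecules; unless something else is named they are given in electronic energy, in the gas phase, at ωB97M-V/def2-TZVP//B3LYP-D3(BJ)/def2-SVP. For this step the calculation gives a barrier of 18.6 kcal/mol in electronic energy above the separated molecules at ωB97M-V/def2-TZVP//B3LYP-D3(BJ)/def2-SVP in the gas phase. The blind forecast of 21.0 kcal/mol for the barrier in electronic energy above the separated molecules at ωB97M-V/def2-TZVP//B3LYP-D3(BJ)/def2-SVP in the gas phase lies 2.4 kcal/mol over the calculated value.

One saddle point can carry several numbers, all correct, one for each kind of energy. Zero-point energy is the energy of vibration that every molecule keeps even at absolute zero. The next rung of the ladder is a barrier of 19.6 kcal/mol in electronic energy with zero-point energy above the separated molecules at ωB97M-V/def2-TZVP//B3LYP-D3(BJ)/def2-SVP in the gas phase. Then comes a barrier of 19.1 kcal/mol in enthalpy above the separated molecules at ωB97M-V/def2-TZVP//B3LYP-D3(BJ)/def2-SVP in the gas phase. The rung after that is a barrier of 32.0 kcal/mol in free energy (harmonic, 1 atm) above the separated molecules at ωB97M-V/def2-TZVP//B3LYP-D3(BJ)/def2-SVP in the gas phase. Treating the low modes differently gives a barrier of 32.9 kcal/mol in free energy (low modes after Grimme, 1 atm) above the separated molecules at ωB97M-V/def2-TZVP//B3LYP-D3(BJ)/def2-SVP in the gas phase. Changing the standard state instead brings a barrier of 30.1 kcal/mol in free energy (harmonic, 1 M) above the separated molecules at ωB97M-V/def2-TZVP//B3LYP-D3(BJ)/def2-SVP in the gas phase. With both changes in place, the step shows a barrier of 31.0 kcal/mol in free energy (low modes after Grimme, 1 M) above the separated molecules at ωB97M-V/def2-TZVP//B3LYP-D3(BJ)/def2-SVP in the gas phase.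

Now to where the step leads. The step has a -46.5 kcal/mol reaction energy in electronic energy between the separate, relaxed molecules of the two sides at ωB97M-V/def2-TZVP//B3LYP-D3(BJ)/def2-SVP in the gas phase. The blind forecast of -47.0 kcal/mol for the reaction energy in electronic energy between the separate, relaxed molecules of the two sides at ωB97M-V/def2-TZVP//B3LYP-D3(BJ)/def2-SVP in the gas phase lies 0.5 kcal/mol under the calculated value and counts as a hit. The path ends with a -42.1 kcal/mol reaction energy in electronic energy between the minima at the two ends of the path at ωB97M-V/def2-TZVP//B3LYP-D3(BJ)/def2-SVP in the gas phase. Beside it stands a -51.8 kcal/mol reaction energy in electronic energy between the minima at the two ends of the path at B3LYP-D3(BJ)/def2-SVP in the gas phase.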